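Let us start with what is drawn. The reactant is `CC(N)(C=O)CC=O`, and with the labels on it reads `C[C:5](N)(CC=O)[CH:2]=[O:6]`. C5 is a carbon with four different neighbours: a methyl group, an amino group, a methylene that carries a second aldehyde, and the formyl carbon C2. C2 in turn holds H2 and is double-bonded to O6. On the product side we have `[C-:2]#[O+:6]` and `C[CH:5](N)CC=O`. To get there, C5-C2 breaks, C2-H2 breaks, and C5-H2 forms. H2, C2 and C5 make a ring of three atoms at the transition state, and O6 hangs outside that ring on C2. The aldehyde at the end of the side chain is drawn the same on both sides of the arrow.

What would one anticipate from these structures alone? The forecaster reasoned that losing carbon monoxide from an aldehyde by heat alone should be very hard. It thought the amino group on C5 could feed its lone pair toward C5 as the bond to C2 stretches, and it expected the methyl group and the side chain to help that centre too. The barrier should therefore be very high, yet below what the forecaster pictured for simple aldehydes. The forecaster argued that C5-C2 would have to be largely gone before H2 could finish its move, so the transition state should be late. It expected C2-H2 to lengthen before C5-H2 reached a bonding distance. With the amino group supporting C5 throughout, the forecaster expected no intermediate shoulder and a smooth passage in one stage.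

Now we walk the path, and we need our conventions on the board. For the energies, energies are given in electronic energy at B3LYP-D3(BJ)/def2-SVP in the gas phase, unless something else is named, and a barrier is counted from the minimum at the reactant end of the path. For the bonding, charges are IAO charges and bond orders are Wiberg bond orders in the IAO basis.

We stop where the three-atom ring is taking shape and look at how H2 sits between its two carbons: 25% into the stretch of the path in which the bonds change, the electronic energy at B3LYP-D3(BJ)/def2-SVP in the gas phase stands at 75.5 kcal/mol above the minimum at the reactant end of the path; C5-H2 is 1.80 Å long (bond order 0.02), C2-H2 is 1.10 Å long (0.84), C5-C2 is 2.15 Å long (0.59). A little further on we are at the top, where the calculation gives a 77.8 kcal/mol barrier in electronic energy above the minimum at the reactant end of the path at B3LYP-D3(BJ)/def2-SVP in the gas phase. On the same geometry the second method yields an 83.9 kcal/mol barrier in electronic energy above the minimum at the reactant end of the path at ωB97M-V/def2-TZVP//B3LYP-D3(BJ)/def2-SVP in the gas phase. On the height of the climb, the blind forecast of 72.0 kcal/mol for the barrier in electronic energy above the minimum at the reactant end of the path at B3LYP-D3(BJ)/def2-SVP in the gas phase came out 5.8 kcal/mol too low.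

Where on the path is this summit? The transition state lies at 28% of the stretch of the path in which the bonds change. The blind forecast that the transition state would be late does not hold: judged by how far the bond changes have come, the transition state is early.

Which of the three bonds has moved at the summit? Between the two bonds to H2, at the transition state, C2-H2 and C5-H2 are about equally far along. Regarding the sequence of those two along the whole path, the blind forecast that C2-H2 would change before C5-H2 along the path stays open: the calculation does not settle it.

What remains is to look at the far end, where carbon monoxide is leaving and the former H2 rests on C5: 99% into the stretch of the path in which the bonds change, the electronic energy at B3LYP-D3(BJ)/def2-SVP in the gas phase stands at 14.0 kcal/mol above the minimum at the reactant end of the path; C5-H2 is 1.10 Å long (bond order 0.88), C2-H2 is 1.97 Å long (0.06), C5-C2 is 3.00 Å long (0.04).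

Does anything interrupt the passage between those two stops? As for its shape, the blind forecast that the path would run in one stage holds: along the path the bonds change in one stage.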